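`C[C:5](C)(c1cccc(F)c1)[c:8]1[n:6][o:1][c:9](=O)[o:2]1`

To find the bonds that have to be made and broken between the labelled atoms C5, C8, N6, O1, C9 and O2, start from the reaction as drawn: `C[C:5](C)(c1cccc(F)c1)[c:8]1[n:6][o:1][c:9](=O)[o:2]1>>C[C:5](C)(c1cccc(F)c1)[N:6]=[C:8]=[O:2].O=[C:9]=[O:1]`. As drawn, from left to right, this step is a loss of carbon dioxide from a dioxazolone to an isocyanate (the Lossen type).

On the left stands one molecule, `C[C:5](C)(c1cccc(F)c1)[c:8]1[n:6][o:1][c:9](=O)[o:2]1`, built on a five-membered ring of C8, N6, O1, C9 and O2. N6 and O2 are both bonded to C8, O1 joins N6 to C9, and C9 closes the ring to O2 while also carrying a carbonyl oxygen outside the ring. C8 has one substituent, attached through C5. C5 has no hydrogen: it bears two methyl groups and a phenyl ring with fluorine in the meta position, and its fourth bond goes to C8.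

On the right stand two molecules. `C[C:5](C)([N:6]=[C:8]=[O:2])c1cccc(F)c1` is the isocyanate: C5 is bonded to N6, and the chain runs on from N6 through C8 to O2, with a double bond on each side of C8. `O=[C:9]=[O:1]` is carbon dioxide, made up of C9, O1 and the carbonyl oxygen of the ring.

One bond is new: C5-N6 forms. Three are gone: C5-C8 breaks, N6-O1 breaks and C9-O2 breaks. C5 passes from C8 to N6. The breaks at N6-O1 and C9-O2 split the ring into two parts, with N6, C8 and O2 in one and O1 and C9 in the other. In the first part, C8-O2 rises to a double bond. In the second, O1-C9 rises to a double bond.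

All energies are electronic energies in the gas phase; one set of geometries, optimised at B3LYP-D3(BJ)/def2-SVP, serves both levels; by reaction energy is meant the difference between the separate, relaxed molecules of the two sides. This step's reaction energy is -41.7 kcal/mol at B3LYP-D3(BJ)/def2-SVP and -46.2 kcal/mol at B3LYP-D3(BJ)/def2-TZVP, a shift of -4.5 kcal/mol. Among the 256 steps counted for this class, shifts run from -4.5 kcal/mol to -3.5 kcal/mol in eight cases of ten, with a median of -3.9 kcal/mol; this step, one of those counted, lies at the lower end of that span. With a further step of this class in hand, take 3.9 kcal/mol off its reaction energy at B3LYP-D3(BJ)/def2-SVP to estimate the one at B3LYP-D3(BJ)/def2-TZVP, allowing 0.6 kcal/mol (how far the span above reaches from its median); it is the shift's spread that the margin measures: how near either level comes to the true value is another matter. For this step the rule yields -41.7 kcal/mol less 3.9 kcal/mol, that is -45.6 kcal/mol, where B3LYP-D3(BJ)/def2-TZVP gives -46.2 kcal/mol, a gap of 0.6 kcal/mol, inside the margin.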